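In `C[C:3]1([OH:7])CC[C:4](=[O:8])[C:5]1(C)C>>C[C:3](CC[C:4]([OH:8])=[C:5](C)C)=[O:7]` the groups at the reacting atoms can be read straight off the left side: a methyl group and the hydroxyl group O7-H7 sit on C3, the ketone oxygen O8 sits on C4, and C5, which carries two methyl groups, stands between C3 and C4. A hydrogen-oxygen bond forms, a carbon-carbon bond breaks, a hydrogen-oxygen bond breaks, a carbon-carbon single bond becomes a double bond, a carbon-oxygen single bond becomes a double bond and a carbon-oxygen double bond becomes a single bond: this step and the other members of its class, steps that start from one molecule, taken from two public data sets and computed anew, share this pattern of bonds. The class takes in which changing bonds share an atom and leaves out all else in a structure; in size the members go up to 10 non-hydrogen atoms. The starting molecule is a cyclopentanone, a five-membered carbon ring made up of C3, C5, C4 and two methylene carbons that link C4 back to C3. C3 is a tertiary alcohol carbon, with three carbon neighbours and the oxygen O7. C5 has four carbon neighbours and bears no hydrogen of its own. O7 and O8 sit on the two ring neighbours of C5. Neither molecule carries a formal charge. H7 leaves O7 for O8: O7-H7 breaks and O8-H7 forms. C3-C5 breaks, and this is the ring bond between the alcohol carbon and the carbon next to the ketone group. C3-O7 rises to a double bond, C5-C4 rises to a double bond, and C4-O8 drops to a single bond. At the saddle point the reacting atoms form a ring of six atoms: C3, O7, H7, O8, C4 and C5. The product `C[C:3](=[O:7])CC[C:4]([OH:8])=[C:5](C)C` is an open chain: C3 is now a ketone carbon bearing a methyl group, and C4 is an enol carbon bearing the new hydroxyl group, with its new double bond to C5. Both barriers count from the minimum at the reactant end of the path, at B3LYP-D3(BJ)/def2-SVP, with geometries and harmonic frequencies of that level, as an ideal gas at 298.15 K and 1 atm; in this class one molecule passes through the saddle point. Zero-point energy, thermal enthalpy and entropy all change on the way up; the first two changes, and minus the temperature times the third, make the electronic barrier a free energy of activation. The electronic barrier of this step, 36.3 kcal/mol, becomes 32.7 kcal/mol in free energy: the correction amounts to -3.6 kcal/mol. 31 steps counted for the class: a median correction of -3.6 kcal/mol, four in five between -4.3 kcal/mol and -1.4 kcal/mol; this step's correction lies inside that range. With only the electronic barrier of a further step in hand: take off 3.6 kcal/mol, keep 2.2 kcal/mol as margin; at least four of five counted steps lay inside. On this step the rule predicts 32.7 kcal/mol, the calculation finds 32.7 kcal/mol, 0.0 kcal/mol away, inside the margin. This step's electronic barrier is better taken from ωB97M-V/def2-TZVP, which on the same geometries gives 44.9 kcal/mol.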